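`C#[C:1][CH:8](N)[C:6](N)=[O:9]`

A: Take the ring of four reacting atoms at the saddle point: C1, C8, C6 and O9. In the reactant `C#[C:1][CH:8](N)[C:6](N)=[O:9]` the alkynyl carbon C1 is bonded to C8, C8 is bonded to the amide carbon C6, and C6 carries O9 by a double bond.

B: And in the product `C#[C:1][O:9]/[C:6](N)=[CH:8]/N` the alkynyl group is attached to oxygen. Which bonds does that take?

A: C1-O9 forms and C8-C1 breaks. In the drawn structures C8-C6 rises to a double bond and C6-O9 drops to a single bond. The ethynyl group moves from carbon to oxygen in the same step, and both amino groups stay where they are.

B: So an amide turns into an alkynyl enol ether. How high is the barrier for such a shift, and how does the number depend on the level that is named with it?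

A: The convention comes before any number: barriers are counted from the minimum at the reactant end of the path; unless something else is named they are given in electronic energy, in the gas phase, at B3LYP-D3(BJ)/def2-SVP. The saddle point and the minima on both sides were optimised at that level, and the other levels are single points on those structures.

B: Then give me the barriers, level by level.

A: In the calculation, keeping the structures of the saddle point and of the minima on both sides as B3LYP-D3(BJ)/def2-SVP gave them, the barrier in electronic energy above the minimum at the reactant end of the path in the gas phase is 84.7 kcal/mol at B3LYP-D3(BJ)/def2-SVP, 83.9 kcal/mol at B3LYP/def2-SVP and 87.3 kcal/mol at M06-2X/def2-TZVP.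

B: What about the reaction energies?

A: From the geometry's own level comes a 39.8 kcal/mol reaction energy in electronic energy between the minima at the two ends of the path at B3LYP-D3(BJ)/def2-SVP in the gas phase. Next to it stands a 39.1 kcal/mol reaction energy in electronic energy between the minima at the two ends of the path at B3LYP/def2-SVP//B3LYP-D3(BJ)/def2-SVP in the gas phase. The third value is a 37.6 kcal/mol reaction energy in electronic energy between the minima at the two ends of the path at M06-2X/def2-TZVP//B3LYP-D3(BJ)/def2-SVP in the gas phase.

B: Now the shifts of the barrier against the geometry's own level, in the same order.

A: For this saddle point, going from B3LYP-D3(BJ)/def2-SVP to B3LYP/def2-SVP//B3LYP-D3(BJ)/def2-SVP, in electronic energy in the gas phase, moves the barrier, counted from the minimum at the reactant end of the path, by 0.8 kcal/mol, which counts as about the same.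

B: And the remaining level?

A: There, going from B3LYP-D3(BJ)/def2-SVP to M06-2X/def2-TZVP//B3LYP-D3(BJ)/def2-SVP, in electronic energy in the gas phase, raises the barrier, counted from the minimum at the reactant end of the path, by 2.6 kcal/mol.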